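`C[C@@H:1]([O:5]N)[CH:8](O)[OH:3]`

The ring of four reacting atoms at the saddle point of this step is made up of C1, O5, C8 and O3, in the reaction `C[C@@H:1]([O:5]N)[CH:8](O)[OH:3]>>C[C@H:1]([OH:3])[C@H:8](O)[O:5]N`. The steps classed with this one are steps that start from one molecule, taken from two public data sets and computed anew; they share one pattern of bonds with it: two carbon-oxygen bonds form and two carbon-oxygen bonds break. The class takes in which changing bonds share an atom and leaves out all else in a structure; in size the members go up to 9 non-hydrogen atoms.

The reactant is a neutral three-carbon chain with no ring as drawn. A methyl group stands at one end. The middle carbon, C1, is a stereocentre and bears one hydrogen and the oxygen O5, and O5 carries an amino group through its bond to nitrogen, giving C1 an aminooxy substituent. The other end of the chain, C8, bears one hydrogen and two hydroxyl groups on the same carbon, a geminal diol, and the oxygen of one of these hydroxyl groups is O3. Between these two neighbouring carbons the two oxygens change places: C8-O5 forms and C1-O3 forms, while C8-O3 breaks and C1-O5 breaks. The product has a hydroxyl group, with O3, on C1, and on C8 it has the aminooxy group, with O5, alongside one hydroxyl group. C8, which held two like hydroxyl groups in the reactant, is drawn in the product as a stereocentre with four different substituents.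

In this class one molecule passes through the saddle point; level, geometries and harmonic frequencies: B3LYP-D3(BJ)/def2-SVP; an ideal gas, 298.15 K, 1 atm; barriers count from the minimum at the reactant end of the path. Zero-point energy, thermal enthalpy and entropy all change on the way up; the first two changes, and minus the temperature times the third, make the electronic barrier a free energy of activation. The electronic barrier of this step, 80.7 kcal/mol, becomes 77.7 kcal/mol in free energy: the correction amounts to -3.0 kcal/mol. 127 of this class's steps give a median correction of -3.5 kcal/mol; their middle four fifths span -4.9 kcal/mol to -2.6 kcal/mol; the step told here lies inside that range. Taking 3.5 kcal/mol off the electronic barrier of each of these steps gave the one in free energy to within 1.4 kcal/mol in at least four cases in five: the margin to keep. The rule's answer for this step is 77.2 kcal/mol, the calculated barrier 77.7 kcal/mol; they part by 0.5 kcal/mol: inside the margin.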